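`O=c1o[cH:1][cH:4][cH:7][cH:8]1.F[CH:6]=[CH2:9]>>O=C1O[C@@H:1]2[CH:4]=[CH:7][C@H:8]1[C@@H:6](F)[CH2:9]2`

`O=c1o[cH:1][cH:4][cH:7][cH:8]1.C1CC1[CH:6]=[CH2:9]>>O=C1O[C@@H:1]2[CH:4]=[CH:7][C@H:8]1[C@@H:6](C1CC1)[CH2:9]2`

Each of the two reactions drawn here, read from left to right, is a Diels-Alder reaction of a 2-pyrone with an alkene.

The single change between the two structures is the group on C6 of the alkene: a fluorine atom in the fluoro member, a three-membered cyclopropyl ring in the cyclopropyl member. The partner is the same pyrone in each reaction, a six-membered ring of five carbons and one oxygen with a carbonyl group on the ring carbon next to that oxygen. Its diene unit runs from C1, bonded to the ring oxygen, through C4 and C7 to C8, bonded to the carbonyl carbon. In the alkene, C6 is doubly bonded to C9, a methylene end. For both members two new bonds form: C8-C6 and C1-C9. No bond breaks as drawn. C6-C9 drops to a single bond, as do C8-C7 and C4-C1, and C7-C4 rises to a double bond. The varied group therefore stands directly on a reacting atom, C6, which gains a bond to C8. Each product is a bridged bicyclic lactone. Three two-atom bridges join C1 and C8: the ring oxygen with the carbonyl carbon, C4 with C7, and C9 with C6. C6 still bears the fluorine atom or the cyclopropyl ring.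

No structure is optimised anew for the other kind of energy: geometries and harmonic frequencies are those of B3LYP-D3(BJ)/def2-SVP; the two barriers have the same kind of zero: the separated molecules; the level B3LYP-D3(BJ)/def2-SVP and the gas phase apply to every barrier here; at 1.0 kcal/mol or less a gap counts as too close to call; to get the zero-point-corrected energy, the harmonic vibrations' zero-point energy is added to the electronic energy.

In electronic energy the calculation gives 17.5 kcal/mol for the fluoro member and 16.4 kcal/mol for the cyclopropyl member; the gap is 1.1 kcal/mol, and the lower barrier is the cyclopropyl member's.

The fluoro member's barrier stands at 19.0 kcal/mol and the cyclopropyl member's at 17.9 kcal/mol in the zero-point-corrected energy; between the two lies a gap of 1.1 kcal/mol, the cyclopropyl member being the lower.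

With the change of the kind of energy the fluoro member's barrier moves by +1.5 kcal/mol and the cyclopropyl member's by +1.5 kcal/mol; the gap, the cyclopropyl member's barrier less the fluoro member's, stays at -1.1 kcal/mol: unchanged to the tenth.

For the 178 pairs counted in this class, which 125 reactions make up, a gap moves by 0.1 kcal/mol in the median where a barrier moves by 1.5 kcal/mol (sizes alone), and by 0.2 kcal/mol or less in eight pairs of ten; the order that is called in electronic energy, in 128 pairs, stands in the zero-point-corrected energy in 126, is turned round in none and is too close to call in 2; the count takes in this pair too.

As for a further pair of this class, take the gap in electronic energy as the estimate of the gap in the zero-point-corrected energy, usually to within 0.2 kcal/mol; a barrier by itself moves by 1.5 kcal/mol in the median, at least twice as far as a gap (0.1 kcal/mol); how true the harmonic treatment is lies outside these numbers.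

This pair's own move of the gap, 0.0 kcal/mol, lies within the 0.2 kcal/mol that covers eight cases of ten; the pair's order holds: the cyclopropyl member has the lower barrier in electronic energy and in the zero-point-corrected energy.

How often such an estimate holds was counted on some computed cases of the class; for further cases it may hold less often.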